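We read the drawing group by group: `Br[C:9]#[N+:4][O-:1].C/[CH:6]=[CH:2]\c1ccccc1Cl>>C[C@H:6]1[O:1][N:4]=[C:9](Br)[C@H:2]1c1ccccc1Cl`. Bromine sits on C9, which is triply bonded to N4, and N4 carries O1, with a formal positive charge on the nitrogen and a formal negative charge on the oxygen. In the other molecule a methyl group sits on C6 and a chlorophenyl ring sits on C2, its chlorine on the ring carbon next to the one bonded to C2. Each of these two alkene carbons also keeps one hydrogen.

As drawn, from left to right, this step is a 1,3-dipolar cycloaddition of a nitrile oxide to an alkene. Two bonds form, C9-C2 and O1-C6, while C2-C6 drops to a single bond and C9-N4 drops to a double bond. At the saddle point the reacting atoms form a ring of five atoms.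

We have one set of geometries to work with: the saddle point and the minima on both sides are optimised at B3LYP-D3(BJ)/def2-SVP, and every other level is a single point on those geometries. How high is the barrier at each level? How far does that number differ from one level to the next? And what happens to the reaction energy?

Unless something else is named, barriers are counted from the separated molecules and given in electronic energy, in the gas phase, at B3LYP-D3(BJ)/def2-SVP. We take the shifts now and leave the barriers for afterwards, beginning with the two levels that share the basis set of the geometry. For the first of them, from B3LYP-D3(BJ)/def2-SVP to B3LYP/def2-SVP//B3LYP-D3(BJ)/def2-SVP the barrier, counted from the separated molecules, rises by 9.0 kcal/mol; both barriers are in electronic energy in the gas phase. For the second, from B3LYP-D3(BJ)/def2-SVP to ωB97X-D/def2-SVP//B3LYP-D3(BJ)/def2-SVP the barrier, counted from the separated molecules, rises by 5.0 kcal/mol; both barriers are in electronic energy in the gas phase. The remaining level has another functional and another basis set, and from B3LYP-D3(BJ)/def2-SVP to PBE0-D3(BJ)/def2-TZVP//B3LYP-D3(BJ)/def2-SVP the barrier, counted from the separated molecules, rises by 2.7 kcal/mol; both barriers are in electronic energy in the gas phase.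

Now we write the barriers on the board, in the same order. Our starting entry, from the calculation, is a barrier of 4.8 kcal/mol above the separated molecules, in electronic energy at B3LYP-D3(BJ)/def2-SVP in the gas phase. Beside it we write a barrier of 13.8 kcal/mol above the separated molecules, in electronic energy at B3LYP/def2-SVP//B3LYP-D3(BJ)/def2-SVP in the gas phase. Then comes a barrier of 9.8 kcal/mol above the separated molecules, in electronic energy at ωB97X-D/def2-SVP//B3LYP-D3(BJ)/def2-SVP in the gas phase. The last entry in this column is a barrier of 7.5 kcal/mol above the separated molecules, in electronic energy at PBE0-D3(BJ)/def2-TZVP//B3LYP-D3(BJ)/def2-SVP in the gas phase.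

What about the two ends of the path, the reactants and the product with its new bonds? The optimised structures give a reaction energy that comes to -52.4 kcal/mol between the separate, relaxed molecules of the two sides, in electronic energy at B3LYP-D3(BJ)/def2-SVP in the gas phase. Beside it we write a reaction energy that comes to -43.4 kcal/mol between the separate, relaxed molecules of the two sides, in electronic energy at B3LYP/def2-SVP//B3LYP-D3(BJ)/def2-SVP in the gas phase. Then comes a reaction energy that comes to -58.0 kcal/mol between the separate, relaxed molecules of the two sides, in electronic energy at ωB97X-D/def2-SVP//B3LYP-D3(BJ)/def2-SVP in the gas phase. The last entry on the board is a reaction energy that comes to -56.1 kcal/mol between the separate, relaxed molecules of the two sides, in electronic energy at PBE0-D3(BJ)/def2-TZVP//B3LYP-D3(BJ)/def2-SVP in the gas phase.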